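Student: In `CC/[N:8]=[N+:1](/C)[O-:2].CC(=O)[C:6]#[CH:4]>>CC[N:8]1[N:1](C)[O:2][CH:4]=[C:6]1C(C)=O`, which bonds change, and how high is the barrier?

Tutor: Two new bonds have to be made, N8-C6 and O2-C4, and no bond breaks outright. N8-N1 drops to a single bond, and C6-C4 drops to a double bond. N1-O2 is drawn as a single bond on both sides of the arrow.

Now take the partners one at a time. In `CC/[N:8]=[N+:1](/C)[O-:2]` there is a chain of three atoms, N8, N1 and O2. N8 carries an ethyl group and is joined by a double bond to N1. N1 carries a methyl group and the oxygen O2. As drawn, N1 bears a formal positive charge and O2 a formal negative charge.

In `CC(=O)[C:6]#[CH:4]` the triple bond runs between C6 and C4. C4 is the end that bears a hydrogen, and C6 is the end that bears the acetyl group.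

Next, pair the ends of the chain with the ends of the triple bond. N8 joins C6, the carbon with the acetyl group, and O2 joins C4, the carbon with the hydrogen. Both of these new bonds belong to the same step.

The result is `CC[N:8]1[N:1](C)[O:2][CH:4]=[C:6]1C(C)=O`. Walk round its ring: N8 to N1, N1 to O2, O2 to C4, C4 to C6, and C6 back to N8. That makes a five-membered ring, with one double bond in it, between C4 and C6. The ethyl group stays on N8, the methyl group stays on N1, and the acetyl group stays on C6. The formal charges on N1 and O2 are gone in the drawing of the product.

At the saddle point the reacting atoms form a ring of five atoms.

No structure was relaxed in a solvent: each number there rests on single points at the gas-phase geometries and is set against the gas phase; energies are electronic, at B3LYP-D3(BJ)/def2-SVP, the barrier counted from the complex of the two partners; 0.5 kcal/mol or less counts as about the same.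

For this saddle point the calculation gives a barrier of 22.3 kcal/mol in the gas phase.

For acetonitrile, the conductor-like model raises the barrier by 1.4 kcal/mol; SMD raises it by 1.2 kcal/mol.

For toluene, the conductor-like model raises the barrier by 0.8 kcal/mol; SMD raises it by 0.5 kcal/mol: the second counts as about the same as in the gas phase.

Of the two solvents in the conductor-like model, acetonitrile gives the higher barrier, by 0.6 kcal/mol.

The charges are IAO charges.

The labelled atoms are N8, N1, O2, C4 and C6, the five atoms of the ring as drawn in the product, and the bonds that change at them are N8-C6 and O2-C4, which form, N8-N1, which drops to a single bond, C6-C4, which drops to a double bond, and N1-O2, drawn single on both sides.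

The labelled atoms bear 0.37 e less charge, whatever its sign, at the transition state than at the reactant end of the path.

In every 100 steps computed alike whose labelled atoms bear over 0.10 e less charge, signs aside, at the transition state, acetonitrile in the conductor-like model lowers the barrier in 31, raises it in 33 and leaves it about the same in 36: this step belongs to the 33 with the higher barrier; in SMD acetonitrile raises this step's barrier.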